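Which groups stand at the atoms that react in `N[CH:8]1[CH2:9][NH:6][CH:7]1O>>N/[CH:8]=[CH:7]\O.[NH:6]=[CH2:9]`? The amino group stands on C8 and the hydroxyl group on C7, while C9 bears two hydrogens and N6 bears one.

What changes in this step is this: a carbon-carbon bond breaks, a carbon-nitrogen bond breaks, a carbon-carbon single bond becomes a double bond and a carbon-nitrogen single bond becomes a double bond; the class of this step holds steps that start from one molecule, taken from two public data sets and computed anew, that share one pattern of such changes with it. Of a structure only the changing bonds, and which of them have an atom in common, decide on membership; 9 non-hydrogen atoms is the largest member's size.

What is the starting molecule? The reactant `N[CH:8]1[CH2:9][NH:6][CH:7]1O` is a single saturated ring of four atoms, three carbons and one nitrogen. N6 is joined to C7 and to C9, and C8 links C7 to C9. C7 is bonded to two heteroatoms, the hydroxyl oxygen and N6, and C8 is bonded to one, the amino nitrogen.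

Which ring bonds are lost? C8-C9 breaks and C7-N6 breaks. These two bonds stand opposite each other in the ring and share no atom, and the one molecule becomes two. At the saddle point the reacting atoms C7, C8, C9 and N6 form a ring of four atoms.

What is new in the products? C7-C8 rises to a double bond in `N/C=C\O`, which carries the hydroxyl group and the amino group on the two carbons of that new double bond. C9-N6 rises to a double bond in `[CH2:9]=[NH:6]`, an imine with C9 as its methylene end.

B3LYP-D3(BJ)/def2-SVP for energies, geometries and harmonic frequencies alike, an ideal gas at 298.15 K and 1 atm; in this class one molecule passes through the saddle point, and barriers count from the minimum at the reactant end of the path. Zero-point energy, thermal enthalpy and entropy all change on the way up; the first two changes, and minus the temperature times the third, make the electronic barrier a free energy of activation. -4.0 kcal/mol: that is the correction of this step, whose barrier is 75.5 kcal/mol in electronic energy and 71.5 kcal/mol in free energy. Taken alone the entropy term amounts to -0.8 kcal/mol; with one molecule, translation is kept and rotation nearly so, and what changes is vibration. The class is counted over 77 steps: their median correction is -3.5 kcal/mol, and four in five of them fall between -4.7 kcal/mol and -2.2 kcal/mol; the step told here lies inside that range. With only the electronic barrier of a further step in hand: take off 3.5 kcal/mol, keep 1.3 kcal/mol as margin; at least four of five counted steps lay inside. On this step the rule predicts 72.0 kcal/mol, the calculation finds 71.5 kcal/mol, 0.5 kcal/mol away, inside the margin.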